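Student: If I put a hydroxy group on the middle carbon of this chain, what happens to the ring closure?

Tutor: Begin with the one thing that changes. In the hydrogen member, `N/[N:4]=[C:8](N)/[CH:3]=[CH:6]\N`, C3 carries a hydrogen; in the hydroxy member, `N/[N:4]=[C:8](N)/[C:3](O)=[CH:6]\N`, the same carbon carries a hydroxy group. Both members carry an amino group on C6, an amino group on C8, and an amino group on N4.

Now read what the chain has to do. The whole step for the hydrogen member is `N/[N:4]=[C:8](N)/[CH:3]=[CH:6]\N>>N[N:4]1[C:8](N)=[CH:3][C@H:6]1N`. C6 and N4 are the two ends of a chain of four atoms, N4, C8, C3 and C6. The bond C6-N4 forms, and that closes a ring of four atoms. Inside the chain, C3-C6 drops to a single bond, C8-C3 rises to a double bond, and C8-N4 drops to a single bond. The products are `NC1=C[C@@H](N)N1N` and `NC1=C(O)[C@@H](N)N1N`.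

Where does the varied group sit relative to all this? C3 is one of the four ring atoms. It takes part in two of the bonds whose order changes, and it is the direct neighbour of C6, the carbon that receives the new bond. C3 itself makes no new bond to another atom.

That leaves several open questions. How high is the climb to the four-membered transition state in each member? Does the hydroxy group alter the length of the closing bond at the top? Where along the path does the top lie? Does the group alter where the step ends in energy?

Before any energy appears, a word on conventions: energies are given in electronic energy at ωB97M-V/def2-TZVP//B3LYP-D3(BJ)/def2-SVP in the gas phase, unless something else is named, and a barrier is counted from the minimum at the reactant end of the path.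

Take the barrier to begin with. The calculation gives that the barrier in electronic energy above the minimum at the reactant end of the path at ωB97M-V/def2-TZVP//B3LYP-D3(BJ)/def2-SVP in the gas phase of the hydroxy member and that of the hydrogen member lie 0.3 kcal/mol apart, which counts as about the same.

Next look at the transition states themselves, starting with the only bond that is made. For this bond the calculation finds that C6-N4 at the transition state of the hydrogen member, 2.12 Å, and that bond at the transition state of the hydroxy member, 2.13 Å, are about the same. As for the place of the saddle point along the path, the transition state is central in both members.

Then the far end of the step, the closed ring. According to the calculation, the reaction energy in electronic energy between the minima at the two ends of the path at ωB97M-V/def2-TZVP//B3LYP-D3(BJ)/def2-SVP in the gas phase for the hydrogen member, 29.6 kcal/mol, and that for the hydroxy member, 29.7 kcal/mol, are about the same.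

One more pair of values lets you see the barriers on the surface where the geometries were found. There the calculation gives a barrier of 50.6 kcal/mol in electronic energy above the minimum at the reactant end of the path at B3LYP-D3(BJ)/def2-SVP in the gas phase for the hydrogen member. Beside it stands a barrier of 49.9 kcal/mol in electronic energy above the minimum at the reactant end of the path at B3LYP-D3(BJ)/def2-SVP in the gas phase for the hydroxy member.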